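In both `C=[C:3]([CH:4]=O)/[N:1]=[N:9]/N` and `C=[C:3]([CH:4]=O)/[N:1]=[N:9]/C`, C3 carries a methylene end, a formyl group whose carbon is C4, and the azo unit, which begins at N1 and ends at N9. The two differ in one group: N9 bears an amino group in the first and a methyl group in the second. The step moves the formyl group from C3 to N9: C4-N9 forms and C3-C4 breaks, while C3-N1 rises to a double bond and N1-N9 drops to a single bond. The reacting atoms form a ring of four atoms at the transition state. The changed group stands directly on N9, an atom that gains a bond.

What should that change do to the barrier? The forecaster pictured the lone pair of N9 attacking C4. The forecaster reasoned that a methyl group would raise that lone pair in energy and make N9 a better nucleophile. An amino group should withdraw from N9 inductively and lower the lone pair. Its own lone pair should also conjugate into the azo pi system; the forecaster mistook this for a push-pull link to the formyl group, which is only cross-conjugated at C3, and reasoned that such a link would stabilise the reactant more than the transition state. The forecaster judged that any boost to nucleophilicity from the adjacent lone pair would be the weaker effect. The forecaster concluded that the methyl member would have the lower barrier, and it guessed the size of the gap as well.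

Energies are given in electronic energy at ωB97M-V/def2-TZVP//B3LYP-D3(BJ)/def2-SVP in the gas phase, unless something else is named, and a barrier is counted from the minimum at the reactant end of the path. The order of the two members: the blind forecast that the methyl member would have the lower barrier holds: the barrier in electronic energy above the minimum at the reactant end of the path at ωB97M-V/def2-TZVP//B3LYP-D3(BJ)/def2-SVP in the gas phase for the amino member, 63.1 kcal/mol, is higher than that for the methyl member, 49.0 kcal/mol. On the size of the difference, the blind forecast of 2.5 kcal/mol for the gap by which the methyl member would lie below the other, both barriers taken in electronic energy above the minimum at the reactant end of the path at ωB97M-V/def2-TZVP//B3LYP-D3(BJ)/def2-SVP in the gas phase, came out 11.6 kcal/mol too small.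

The barrier in electronic energy above the minimum at the reactant end of the path at ωB97M-V/def2-TZVP//B3LYP-D3(BJ)/def2-SVP in the gas phase of the amino member lies 14.1 kcal/mol above that of the methyl member.

How far have the bonds come at each transition state? By bond order is meant the Wiberg bond order in the IAO basis, by charge the IAO charge, at B3LYP-D3(BJ)/def2-SVP. Taking C4-N9 and C3-C4 as a pair, the mean share of their change in bond order that the two forming and breaking bonds have made at the transition state of the methyl member, 57%, is smaller than that at the transition state of the amino member, 64%. The transition state of the methyl member is central, and the transition state of the amino member is late.

How evenly do those two bonds change? In the calculation, the synchronicity at the transition state of the methyl member, 0.82, is smaller than that at the transition state of the amino member, 0.89.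

What charge sits on the atom that carries the group? For this atom, the charge on N9 at the transition state of the methyl member, 0.04 e, is more negative than that at the transition state of the amino member, 0.12 e. The two members are about the same in the charge on C4 and the charge on C3, all at the transition state.

Where does the step end? Each product has C3 doubly bound to the methylene carbon and to N1, with the formyl group now on N9. The reaction energy in electronic energy between the minima at the two ends of the path at ωB97M-V/def2-TZVP//B3LYP-D3(BJ)/def2-SVP in the gas phase for the methyl member, -2.0 kcal/mol, is lower than that for the amino member, 15.8 kcal/mol.

How much of this hangs on the method? The energies from the geometry optimisation give a barrier for the methyl member of 45.3 kcal/mol in electronic energy above the minimum at the reactant end of the path at B3LYP-D3(BJ)/def2-SVP in the gas phase. Beside it stands a barrier for the amino member of 60.7 kcal/mol in electronic energy above the minimum at the reactant end of the path at B3LYP-D3(BJ)/def2-SVP in the gas phase.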